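`C/[N:9]=[N+:6](\C)[N-:2]C(=O)C(F)F.FC(F)[C:3]#[CH:5]>>C[N:9]1[N:6](C)[N:2](C(=O)C(F)F)[CH:5]=[C:3]1C(F)F`

`C/[N:9]=[N+:6](\C)[N-:2]C(=O)C(F)F.FC(F)(F)[C:3]#[CH:5]>>C[N:9]1[N:6](C)[N:2](C(=O)C(F)F)[CH:5]=[C:3]1C(F)(F)F`

The pair shown is made of two reactions of a single class: from left to right as drawn, a 1,3-dipolar cycloaddition of an azimine to an alkyne each time.

Both reactions start from one and the same azimine, and each joins it to a three-carbon alkyne with a hydrogen on its end carbon. In the azimine a chain of three nitrogens runs N9, N6, N2. N9 and N6 each carry a methyl group, N9 is double-bonded to N6, and N6 bears the positive charge. N2 bears the negative charge and a carbonyl group capped with a difluoromethyl group. In the alkyne, C3 is triple-bonded to C5, and C5 holds the hydrogen.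

On the right-hand side of each reaction stands a single molecule, a five-membered ring closed through N9, N6, N2, C5 and C3, with both formal charges gone. Two bonds are new on that side: N9-C3 forms and N2-C5 forms. N9-N6 drops to a single bond, and C3-C5 is a double bond where the left-hand side has a triple bond. As drawn, no bond is lost outright.

The one group that changes sits on C3: a difluoromethyl group in the difluoromethyl member, a trifluoromethyl group in the trifluoromethyl member. On the left-hand side it hangs on the alkyne carbon C3, an atom whose bonds change. On the right-hand side it stands on that same atom, now a ring carbon bonded to N9 and C5. The group's own carbon and fluorines make and lose no bond in either reaction.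

For both members the reaction energy is taken between the separate, relaxed molecules of the two sides, right-hand side less left-hand side; reactants and products keep the structures optimised at B3LYP-D3(BJ)/def2-SVP, at whichever level their energy is computed; the reaction energies compared are electronic ones, for the gas phase; which member has the lower, that is the more negative, reaction energy is said only for differences above 1.0 kcal/mol.

For the reaction energy at B3LYP-D3(BJ)/def2-SVP the calculation returns -69.9 kcal/mol for the difluoromethyl member and -70.6 kcal/mol for the trifluoromethyl member; with a difference of 0.7 kcal/mol no lower member is named.

The reaction energies at ωB97M-V/def2-TZVP are -65.7 kcal/mol (the difluoromethyl member) and -66.8 kcal/mol (the trifluoromethyl member): a difference of 1.1 kcal/mol, and the trifluoromethyl member lies lower.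

The trifluoromethyl member's reaction energy less the difluoromethyl member's equals the energy of an exchange on paper, in which the trifluoromethyl member's reaction runs forwards and the difluoromethyl member's backwards.

Putting ωB97M-V/def2-TZVP in place of B3LYP-D3(BJ)/def2-SVP shifts the difluoromethyl member's reaction energy by +4.2 kcal/mol and the trifluoromethyl member's by +3.8 kcal/mol; the difference was -0.7 kcal/mol and becomes -1.1 kcal/mol: a change of 0.4 kcal/mol.

The count for this class covers 570 pairs built from 377 reactions: a reaction energy shifts by 1.6 kcal/mol in the median, a difference by 1.1 kcal/mol (sizes only); eight in ten differences change by 2.0 kcal/mol at most; ranking is possible at B3LYP-D3(BJ)/def2-SVP for 447 pairs: at ωB97M-V/def2-TZVP the ranking comes out the same in 417, opposite in 1, too close to call in 29; this pair was itself counted.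

In the case of one more pair from this class, the difference at B3LYP-D3(BJ)/def2-SVP serves as the estimate at ωB97M-V/def2-TZVP, to within 2.0 kcal/mol eight times out of ten; of the 447 ranked pairs the ranking survives in 417; one reaction energy alone shifts by 1.6 kcal/mol in the median, more than the 1.1 kcal/mol of a difference but short of double; the 2.0 kcal/mol reflects how the differences scatter, not how accurate either level is.

Carried over unchanged, this pair's difference would be off by 0.4 kcal/mol, within the 2.0 kcal/mol allowed; and a ranking is possible at ωB97M-V/def2-TZVP (the trifluoromethyl member lower) but not at B3LYP-D3(BJ)/def2-SVP.

How often such an estimate holds was counted on some computed cases of the class; for further cases it may hold less often.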